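`C/[C:2]([CH:1]=[CH2:8])=[CH:9]/[CH:5]=[CH:10]\[CH3:7]>>C[C:2](=[CH:1]/[CH3:8])/[CH:9]=[CH:5]\[CH:10]=[CH2:7]`

`F/[C:2]([CH:1]=[CH2:8])=[CH:9]/[CH:5]=[CH:10]\[CH3:7]>>F[C:2](=[CH:1]/[CH3:8])/[CH:9]=[CH:5]\[CH:10]=[CH2:7]`

One class holds both reactions shown: taken from left to right as drawn, either one is a [1,7]-sigmatropic hydrogen shift.

The methyl member and the fluoro member share one chain of seven carbons, in the order C8, C1, C2, C9, C5, C10, C7. On the left-hand side of each stands a chain with three double bonds and a saturated end at C7. On the right-hand side stands its isomer, also with three double bonds, whose saturated end is C8. The right-hand side has a new H7-C8 bond, and the H7-C7 bond is gone. C7-C10, C5-C9 and C2-C1 rise to double bonds; C10-C5, C9-C2 and C1-C8 drop to single bonds. The one group changed is the one on C2: a methyl group in the methyl member, a fluorine atom in the fluoro member. On both sides it sits on C2, an atom whose bonds change, two bonds from C8 and four from C7.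

The same structures, optimised at B3LYP-D3(BJ)/def2-SVP, are used for both kinds of energy, and the harmonic frequencies come from that level; right-hand side less left-hand side, taken between the reactant and the product, each at its lowest located minimum: that is either member's reaction energy; the four reaction energies are computed at B3LYP-D3(BJ)/def2-SVP for the gas phase; lower means more negative or less positive, and a lower member is named only where the two differ by more than 1.0 kcal/mol; in the free energies the temperature is 298.15 K and each molecule is an ideal gas at 1 atm.

In electronic energy the methyl member shows a reaction energy of 3.1 kcal/mol, the fluoro member one of 0.9 kcal/mol: the fluoro member is lower in reaction energy by 2.2 kcal/mol.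

In free energy the reaction energy of the methyl member is 3.3 kcal/mol and that of the fluoro member 0.9 kcal/mol: a difference of 2.4 kcal/mol, and the fluoro member lies lower.

On paper, the fluoro member's reaction forwards and the methyl member's backwards add up to an exchange, whose energy is the fluoro member's reaction energy less the methyl member's.

Between electronic energy and free energy the shifts in reaction energy are +0.2 kcal/mol for the methyl member, 0.0 kcal/mol for the fluoro member: the difference goes from -2.2 kcal/mol to -2.4 kcal/mol, a change of 0.2 kcal/mol.

From 63 reactions of this class 140 pairs were formed and counted: a reaction energy shifts by 0.3 kcal/mol in the median, a difference by 0.5 kcal/mol (sizes only); eight in ten differences change by 0.8 kcal/mol at most; ranking is possible in electronic energy for 90 pairs: in free energy the ranking comes out the same in 80, opposite in none, too close to call in 10; this pair was itself counted.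

If the pair is a new one of this class, no correction is applied: the difference in electronic energy is taken over in free energy, and eight times out of ten that misses by 0.8 kcal/mol or less; the ranking is kept in 80 of 90 ranked pairs; for a single reaction energy the median shift, 0.3 kcal/mol, is not above the 0.5 kcal/mol by which a difference changes; the counts compare one setting with the other and give no verdict on the harmonic treatment.

This pair: a change of 0.2 kcal/mol in the difference, within the 0.8 kcal/mol that covers eight pairs in ten; the ranking is the same both times: the fluoro member lies lower in electronic energy and in free energy.

How often such an estimate holds was counted on some computed cases of the class; for further cases it may hold less often.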